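Let us start with what stands on the board: `C/[N:4]=[C:6](\C(F)(F)F)[O:9][c:2]1cccc(C2CC2)c1>>C[N:4]([C:6](C(F)(F)F)=[O:9])[c:2]1cccc(C2CC2)c1`. The trifluoromethyl group sits on C6, and a methyl group sits on N4. O9 joins C6 to C2, a carbon of a benzene ring that carries a cyclopropyl group in the meta position. So the ring stands on oxygen at the left and on nitrogen at the right. C2-N4 forms and C2-O9 breaks; O9-C6 rises to a double bond and C6-N4 drops to a single bond. The step drawn here, read from left to right, is a Chapman rearrangement.

What height should we write for the barrier? The forecaster reasoned that the lone pair of N4 would attack C2. It pictured N4, C6, O9 and C2 closing a cyclic arrangement, with negative charge gathering on C2. The forecaster thought the ring would have only a weakly releasing cyclopropyl group to help it bear that charge. It reasoned that the trifluoromethyl group would pull against the attack of N4. It thought the same group would help the leaving side. The forecaster concluded that the cyclic geometry and the unactivated ring would decide the height of the barrier.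

And the energy of the whole step? The forecaster argued that a strong carbon-oxygen double bond would be gained. It reasoned that the nitrogen lone pair of the amide would delocalize into that carbonyl. It thought the trifluoromethyl group would leave this intact. It expected a downhill step.

Before we compare anything, we fix our terms: what follows is electronic energy at ωB97M-V/def2-TZVP on geometries from B3LYP-D3(BJ)/def2-SVP in the gas phase, with each barrier counted from the minimum at the reactant end of the path, wherever nothing else is named. The calculation places the saddle point at a barrier of 45.4 kcal/mol above the minimum at the reactant end of the path, in electronic energy at ωB97M-V/def2-TZVP//B3LYP-D3(BJ)/def2-SVP in the gas phase. As to the height, the blind forecast of 42.0 kcal/mol for the barrier in electronic energy above the minimum at the reactant end of the path at ωB97M-V/def2-TZVP//B3LYP-D3(BJ)/def2-SVP in the gas phase proved 3.4 kcal/mol too low.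

Now we leave the geometries alone and change the kind of energy. Zero-point energy is the vibrational energy that a molecule keeps even at absolute zero. Zero-point energy brings us to a barrier of 43.8 kcal/mol above the minimum at the reactant end of the path, in electronic energy with zero-point energy at ωB97M-V/def2-TZVP//B3LYP-D3(BJ)/def2-SVP in the gas phase. Enthalpy gives a barrier of 43.6 kcal/mol above the minimum at the reactant end of the path, in enthalpy at ωB97M-V/def2-TZVP//B3LYP-D3(BJ)/def2-SVP in the gas phase. Free energy comes next, with a barrier of 47.0 kcal/mol above the minimum at the reactant end of the path, in free energy (harmonic, 1 atm) at ωB97M-V/def2-TZVP//B3LYP-D3(BJ)/def2-SVP in the gas phase. The low modes get their own treatment in the next entry, a barrier of 45.2 kcal/mol above the minimum at the reactant end of the path, in free energy (low modes after Grimme, 1 atm) at ωB97M-V/def2-TZVP//B3LYP-D3(BJ)/def2-SVP in the gas phase. On the standard state, we note a barrier of 47.0 kcal/mol above the minimum at the reactant end of the path, in free energy (harmonic, 1 M) at ωB97M-V/def2-TZVP//B3LYP-D3(BJ)/def2-SVP in the gas phase. Its low-mode partner is a barrier of 45.2 kcal/mol above the minimum at the reactant end of the path, in free energy (low modes after Grimme, 1 M) at ωB97M-V/def2-TZVP//B3LYP-D3(BJ)/def2-SVP in the gas phase.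

Next we keep the same structures and turn to the level. Level after level on the same structures (the saddle point and the minima on both sides, from B3LYP-D3(BJ)/def2-SVP), the barrier in electronic energy above the minimum at the reactant end of the path in the gas phase reads 43.7 kcal/mol at B3LYP-D3(BJ)/def2-SVP, 48.8 kcal/mol at M06-2X/def2-TZVP, 45.3 kcal/mol at ωB97X-D/6-311+G(d,p) and 45.4 kcal/mol at ωB97M-V/def2-TZVP. We write the two gaps beside them. Set against B3LYP-D3(BJ)/def2-SVP, M06-2X/def2-TZVP//B3LYP-D3(BJ)/def2-SVP raises the barrier, counted from the minimum at the reactant end of the path, by 5.1 kcal/mol; both barriers are in electronic energy in the gas phase. Set against B3LYP-D3(BJ)/def2-SVP, ωB97X-D/6-311+G(d,p)//B3LYP-D3(BJ)/def2-SVP raises the barrier, counted from the minimum at the reactant end of the path, by 1.6 kcal/mol; both barriers are in electronic energy in the gas phase.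

Where does the step lead? It comes to a -19.3 kcal/mol reaction energy between the minima at the two ends of the path, in electronic energy at B3LYP-D3(BJ)/def2-SVP in the gas phase. The step also shows a -18.0 kcal/mol reaction energy between the minima at the two ends of the path, in electronic energy at ωB97M-V/def2-TZVP//B3LYP-D3(BJ)/def2-SVP in the gas phase. The blind forecast of -20.0 kcal/mol for the reaction energy in electronic energy between the minima at the two ends of the path at ωB97M-V/def2-TZVP//B3LYP-D3(BJ)/def2-SVP in the gas phase proved 2.0 kcal/mol too low, which counts as a hit.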